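`CC[S:9]([CH2:8][CH3:1])=[N:2]C(=O)c1ccc(Br)cc1`

The bonds to sort out here are H1-N2, H1-C1 and C8-S9, and all three can be read from the drawing: `CC[S:9]([CH2:8][CH3:1])=[N:2]C(=O)c1ccc(Br)cc1>>[CH2:1]=[CH2:8].CC[S:9][NH:2]C(=O)c1ccc(Br)cc1`. As drawn, from left to right, this step is a syn elimination of a sulfilimine over five centres, the nitrogen taking the beta hydrogen, giving an alkene and a sulfenamide.

On the left stands a single molecule, `CC[S:9]([CH2:8][CH3:1])=[N:2]C(=O)c1ccc(Br)cc1`. Its sulfur, S9, carries two ethyl groups and a double bond to the nitrogen N2. One of those ethyl groups holds the reacting carbons: C8 is its methylene carbon, bonded to S9, and C1 is its methyl carbon, bearing H1 and two further hydrogens. N2 has no hydrogen on this side. Its other partner is a carbonyl carbon, and that carbonyl is attached to a benzene ring with a bromine para to it.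

On the right stand two separate molecules. One is ethene, `[CH2:1]=[CH2:8]`, made of C1 and C8, with two hydrogens on each carbon. The other is the sulfenamide `CC[S:9][NH:2]C(=O)c1ccc(Br)cc1`. In it S9 has two neighbours, an ethyl group and N2, and the link to N2 is a single bond. N2 has three neighbours: S9, the carbonyl carbon and the former H1.

New on the product side is H1-N2. Gone are H1-C1 and C8-S9. Between the two carbons that leave as ethene, C1-C8 rises to a double bond.

One set of geometries, optimised at B3LYP-D3(BJ)/def2-SVP, serves both levels; the comparison is of electronic energies in the gas phase; by reaction energy is meant the difference between the separate, relaxed molecules of the two sides. This step's reaction energy is 2.7 kcal/mol at B3LYP-D3(BJ)/def2-SVP and 5.5 kcal/mol at B3LYP-D3(BJ)/def2-TZVP, a shift of +2.8 kcal/mol. Within the class, over 95 counted steps, the median shift is +3.6 kcal/mol and eight of ten fall between +2.5 kcal/mol and +4.8 kcal/mol; this step, one of those counted, lies inside that span. For a further step in this class, add 3.6 kcal/mol to the value at B3LYP-D3(BJ)/def2-SVP, and the result estimates that step's reaction energy at B3LYP-D3(BJ)/def2-TZVP, give or take 1.2 kcal/mol (how far that span reaches from its median); what the margin covers is the shift's spread among the counted steps, not the error of either level. Worked on this step, 2.7 kcal/mol plus 3.6 kcal/mol makes 6.3 kcal/mol; the value computed at B3LYP-D3(BJ)/def2-TZVP is 5.5 kcal/mol, 0.8 kcal/mol away, inside the margin; the rule aside, 2.8 kcal/mol separates the value at B3LYP-D3(BJ)/def2-SVP from the value at B3LYP-D3(BJ)/def2-TZVP.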